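Which groups sit on the reacting atoms? The reaction as drawn is `CC(C)(C)[N:3]=[N+:9]=[N-:1].FC(F)C[C:8]#[CH:5]>>CC(C)(C)[n:3]1[n:9][n:1][c:8](CC(F)F)[cH:5]1`. The azide carries a tert-butyl group on N3, N9 in the middle of the chain bears the formal positive charge, and N1, its terminal nitrogen, bears the formal negative charge. In the alkyne, C5 is the terminal carbon and bears one hydrogen; C8 bears a methylene group, and the carbon beyond that methylene carries two fluorine atoms and one hydrogen.

As drawn, from left to right, this step is a 1,3-dipolar cycloaddition of an azide to an alkyne.

Which bonds form, and between which atoms? Two bonds form. N3-C5 joins the nitrogen with the tert-butyl group to the terminal carbon of the alkyne, and N1-C8 joins the terminal nitrogen to the carbon with the methylene group.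

What does the product look like as drawn? It is a five-membered ring of three nitrogens and two carbons, in which C5 stands between N3 and C8. It carries no formal charges.

One level serves throughout, B3LYP-D3(BJ)/def2-SVP, and the energies are electronic; the structures are the gas-phase ones throughout, and a solvent model is laid on them in single-point calculations; every barrier is taken from the separated molecules. The barrier of this step is 13.5 kcal/mol in the gas phase, 14.9 kcal/mol in a conductor-like polarizable continuum model of toluene, and the shift is +1.4 kcal/mol.

Among the steps counted for the class, 486 in all, a median shift of +1.1 kcal/mol is found, and a span of +0.6 kcal/mol to +1.7 kcal/mol for eight of ten; this step is one of the counted; it lies within that span.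

If a further step of this class is in question, its barrier in the gas phase plus 1.1 kcal/mol stands for the one in the conductor-like model of toluene; the margin on that is 0.6 kcal/mol, the span's greatest distance from the median; what the margin covers is the shift's spread among the counted steps, not a model's error; the margin of this class is larger than half of its median shift (0.6 kcal/mol against 1.1 kcal/mol): in eight of ten counted steps the barrier shifts the same way, by +0.6 kcal/mol at one end and +1.7 kcal/mol at the other.

Taking this step as the case, 13.5 kcal/mol plus 1.1 kcal/mol is 14.6 kcal/mol; in the conductor-like model of toluene the calculation finds 14.9 kcal/mol; the two lie 0.3 kcal/mol apart, inside the margin; with nothing added the gap would be 1.4 kcal/mol.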